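`CC/[C:9]([CH2:7]C)=[O+:3]/[O-:5]`

H7-O5 and H7-C7 are the bonds to be made and broken in `CC/[C:9]([CH2:7]C)=[O+:3]/[O-:5]>>CC/[C:9](=[CH:7]\C)[O:3][OH:5]`. The step drawn here, read from left to right, is a 1,4-shift of a hydrogen from the syn alkyl group of a carbonyl oxide to its end oxygen. In the reactant, C9 carries two ethyl groups and a double bond to O3. O3 bears the formal positive charge, and the terminal oxygen O5, singly bonded to O3, bears the formal negative charge. One ethyl group supplies the reacting carbon: its methylene carbon C7, bonded to C9, carries H7, another hydrogen and a methyl group. In the same step, C7-C9 rises to a double bond and C9-O3 drops to a single bond. The product is an uncharged hydroperoxide: O5 now bears the former H7, C7 bears one hydrogen and the methyl group, and C9 bears the other ethyl group and O3. Both barriers count from the reactant at its lowest located minimum, at B3LYP-D3(BJ)/def2-SVP in the gas phase, with geometries and harmonic frequencies of that level; in this class one molecule passes through the saddle point. The energy that vibrations keep at absolute zero, the zero-point energy, differs between starting point and saddle point: that difference is added to the electronic barrier. This step's barrier: 15.8 kcal/mol in electronic energy, 13.1 kcal/mol with zero-point energy; the correction is -2.7 kcal/mol. Four in five of 52 counted steps of the class show a correction from -3.1 kcal/mol to -2.4 kcal/mol, median -2.7 kcal/mol; this step's correction lies inside that range. To estimate a further step of this class, take 2.7 kcal/mol off its electronic barrier and expect to be within 0.4 kcal/mol, as for at least four in five counted steps. On this step the rule predicts 13.1 kcal/mol, the calculation finds 13.1 kcal/mol, 0.0 kcal/mol away, inside the margin.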